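The hydrogen member: `C1CC[C:2]([CH:1]=[O:4])=[C:9]([CH3:3])C1>>C1CC/[C:2](=[CH:1]/[OH:4])[C:9](=[CH2:3])C1`. The methoxymethyl member: `COC[C:1](=[O:4])[C:2]1=[C:9]([CH3:3])CCCC1>>COC/[C:1]([OH:4])=[C:2]1\CCCC[C:9]1=[CH2:3]`.

Read from left to right, both reactions drawn here are of one class: each is a [1,5] sigmatropic shift of hydrogen from a methyl group, cis to the carbonyl group, to the oxygen of an enone or enal, giving a dienol.

In both reactions the skeleton is the same: a six-membered carbocycle with one double bond in the ring. Ring carbon C2 bears the carbonyl carbon C1 with its oxygen O4. Ring carbon C9, joined to C2 by the ring double bond, bears the methyl carbon C3, and one of the methyl hydrogens is H3. In each reaction one bond forms and one breaks: H3-O4 forms and H3-C3 breaks. Along the chain between these atoms, C3-C9 rises to a double bond, C9-C2 drops to a single bond, C2-C1 rises to a double bond and C1-O4 drops to a single bond. The one group that is changed sits on C1. The reactant of the hydrogen member is an aldehyde, with a hydrogen atom on C1; that of the methoxymethyl member is a ketone, with a methoxymethyl group on C1. The group therefore stands on a reacting atom: as drawn, C1 forms and breaks no bond, but two of the changing bonds end there, and it is next to O4, which receives H3. The products keep the ring and carry two exocyclic double bonds: a methylene group at C9 and, at C2, the enol carbon C1 with its hydroxyl group.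

The kind of energy and the level stay the same throughout: electronic energy, at B3LYP-D3(BJ)/def2-SVP; either member's barrier starts from the reactant at its lowest located minimum; a gap is called only where it is larger than 1.0 kcal/mol; the geometries come from the gas phase for both media.

In the gas phase one finds a barrier of 30.2 kcal/mol for the hydrogen member and of 28.0 kcal/mol for the methoxymethyl member: the methoxymethyl member has the lower barrier, by 2.2 kcal/mol.

For the hydrogen member the barrier in a conductor-like polarizable continuum model of toluene is 31.2 kcal/mol, for the methoxymethyl member it is 28.6 kcal/mol, a gap of 2.6 kcal/mol with the methoxymethyl member as the lower.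

The barriers move by +1.0 kcal/mol for the hydrogen member and by +0.6 kcal/mol for the methoxymethyl member between the gas phase and the conductor-like model of toluene; with its sign, as the methoxymethyl member's barrier less the hydrogen member's, the gap reads -2.2 kcal/mol and then -2.6 kcal/mol: a move of 0.4 kcal/mol.

Among 199 counted pairs that 138 reactions of the class form, a single barrier moves by a median of 0.6 kcal/mol, the gap of a pair by a median of 0.1 kcal/mol, signs left aside; eight of ten gaps stay within 0.3 kcal/mol; of the 77 pairs whose gap is called in the gas phase, the order in the conductor-like model of toluene is the same in 69, the reverse in none and too close to call in 8; this pair is one of those counted.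

Turning to a further pair of the class, take the gap in the gas phase as the estimate of the gap in the conductor-like model of toluene, usually to within 0.3 kcal/mol; a single barrier is another matter: its median move, 0.6 kcal/mol, is at least twice the gap's, 0.1 kcal/mol; the 0.3 kcal/mol comes from the spread of the gaps' moves and says nothing of the error of the continuum model.

This pair's own move of the gap, 0.4 kcal/mol, lies beyond the 0.3 kcal/mol that covers eight cases of ten; the pair's order holds: the methoxymethyl member has the lower barrier in the gas phase and in the conductor-like model of toluene.

How often such an estimate holds was counted on some computed cases of the class; for further cases it may hold less often.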